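What does the barrier of this step come to in two kinds of calculation, and what do I allow for on a next step of its kind?

Start with the groups on the drawing, `[H]/[N:8]=[CH:2]/[CH:9](N)[CH:6](C)[NH:1]C>>C/[N:1]=[CH:6]/C.N/[CH:9]=[CH:2]\[NH2:8]`: an amino group sits on C9, a methyl group sits on C6, and N1 carries a methyl group beside its hydrogen H1. A hydrogen-nitrogen bond forms, a carbon-carbon bond breaks, a hydrogen-nitrogen bond breaks, a carbon-carbon single bond becomes a double bond, a carbon-nitrogen single bond becomes a double bond and a carbon-nitrogen double bond becomes a single bond: this pattern the step shares with the other members of its class, steps that start from one molecule, all from a public data set, all recomputed alike. For the class it counts which bonds change and which of them share an atom, nothing else in the molecule; no member has more than 10 non-hydrogen atoms.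

The reactant `[H]/[N:8]=[CH:2]/[CH:9](N)[CH:6](C)[NH:1]C` is an open chain running N8, C2, C9, C6, N1. N8 is an imine nitrogen with one hydrogen, double-bonded to C2, which bears a hydrogen. C9 and C6 each bear a hydrogen as well, and N1 is a secondary amine nitrogen. The hydrogen H1 passes from N1 to N8: N1-H1 breaks and N8-H1 forms. C6-C9 breaks, and the chain comes apart between its two saturated carbons. At the saddle point the reacting atoms H1, N1, C6, C9, C2 and N8 form a ring of six atoms. One fragment is `C/[CH:6]=[N:1]/C`, an imine in which C6-N1 rises to a double bond, with a methyl group on each end of it. The other is `N/[CH:9]=[CH:2]\[NH2:8]`, an ethene with a nitrogen on each carbon: C9-C2 rises to a double bond, N8-C2 drops to a single bond, and N8 now bears the former H1 as an amino nitrogen.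

Gas phase, electronic energies, barriers from the minimum at the reactant end of the path; the geometries come from B3LYP-D3(BJ)/def2-SVP. -1.3 kcal/mol: by so much this step's barrier moves from B3LYP/def2-SVP, 31.0 kcal/mol, to B3LYP-D3(BJ)/def2-SVP, 29.7 kcal/mol. Among the 46 steps of its class computed alike the median move is -0.7 kcal/mol; between -1.4 kcal/mol and -0.2 kcal/mol lie eight of ten: this step lies inside that span. Take the barrier at B3LYP/def2-SVP of a next step computed alike and add the median of its class; the barrier at B3LYP-D3(BJ)/def2-SVP should lie within 0.7 kcal/mol of that: eight of ten or more of the counted steps lay inside. With nothing added this step's barriers at B3LYP/def2-SVP and at B3LYP-D3(BJ)/def2-SVP lie 1.3 kcal/mol apart; with the median added the sum reads 30.3 kcal/mol and misses by 0.6 kcal/mol: within the allowance. This step is one of the 46 steps counted. On the same geometries the more reliable ωB97M-V/def2-TZVP gives this step a barrier of 38.9 kcal/mol.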